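Start with what sits on the atoms that will react. In `CC[C:3](C)=[N+:6]=[N-:1]` the diazo carbon C3 carries a methyl and an ethyl group, with N6 next to it and N1 at the far end. In `CC(=O)OC[C:9]#[C:7]C` the triple bond C7-C9 has a methyl group on C7 and, on C9, a methylene that leads through oxygen to an acetate ester. Neither alkyne carbon bears a hydrogen.

The step as drawn is `CC[C:3](C)=[N+:6]=[N-:1].CC(=O)OC[C:9]#[C:7]C>>CC[C@:3]1(C)[N:6]=[N:1][C:9](COC(C)=O)=[C:7]1C`. The step drawn here, read from left to right, is a 1,3-dipolar cycloaddition of a diazo compound to an alkyne.

Two bonds form, C3-C7 and N1-C9. C3-N6 drops to a single bond, and C7-C9 is drawn double in the product. The product holds a five-membered ring of C3, N6, N1, C9 and C7, and C3 keeps its methyl and ethyl groups. At the saddle point the reacting atoms form a ring of five atoms.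

That saddle point and the minima on both sides were optimised at B3LYP-D3(BJ)/def2-SVP, and every other level here is a single point on those geometries. Two questions matter to someone planning this reaction. How high is the barrier, and how far does that number differ from one level to another? Unless something else is named, an energy here is an electronic energy at B3LYP-D3(BJ)/def2-SVP in the gas phase and a barrier is counted from the separated molecules.

The differences come first, level by level. Changing both functional and basis set, with B3LYP-D3(BJ)/def2-SVP as the reference, PBE0-D3(BJ)/def2-TZVP//B3LYP-D3(BJ)/def2-SVP gives a barrier, counted from the separated molecules, that is 1.9 kcal/mol higher, in electronic energy in the gas phase. Keeping the basis set of the geometry and changing the functional, with B3LYP-D3(BJ)/def2-SVP as the reference, ωB97X-D/def2-SVP//B3LYP-D3(BJ)/def2-SVP gives a barrier, counted from the separated molecules, that is 3.1 kcal/mol higher, in electronic energy in the gas phase. Staying with that functional and taking the other basis set, with B3LYP-D3(BJ)/def2-SVP as the reference, ωB97X-D/6-311+G(d,p)//B3LYP-D3(BJ)/def2-SVP gives a barrier, counted from the separated molecules, that is 3.3 kcal/mol higher, in electronic energy in the gas phase.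

Now the barriers themselves, in that order. The geometry's own level gives a barrier of 8.1 kcal/mol in electronic energy above the separated molecules at B3LYP-D3(BJ)/def2-SVP in the gas phase. For the first single point the calculation has a barrier of 10.0 kcal/mol in electronic energy above the separated molecules at PBE0-D3(BJ)/def2-TZVP//B3LYP-D3(BJ)/def2-SVP in the gas phase. The second single point gives a barrier of 11.2 kcal/mol in electronic energy above the separated molecules at ωB97X-D/def2-SVP//B3LYP-D3(BJ)/def2-SVP in the gas phase. The third gives a barrier of 11.4 kcal/mol in electronic energy above the separated molecules at ωB97X-D/6-311+G(d,p)//B3LYP-D3(BJ)/def2-SVP in the gas phase.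

The other end of the step is the product, set against the two starting molecules. The geometry's own level gives a -59.8 kcal/mol reaction energy in electronic energy between the separate, relaxed molecules of the two sides at B3LYP-D3(BJ)/def2-SVP in the gas phase. The first single point has a -63.7 kcal/mol reaction energy in electronic energy between the separate, relaxed molecules of the two sides at PBE0-D3(BJ)/def2-TZVP//B3LYP-D3(BJ)/def2-SVP in the gas phase. The second has a -66.2 kcal/mol reaction energy in electronic energy between the separate, relaxed molecules of the two sides at ωB97X-D/def2-SVP//B3LYP-D3(BJ)/def2-SVP in the gas phase. The third has a -64.0 kcal/mol reaction energy in electronic energy between the separate, relaxed molecules of the two sides at ωB97X-D/6-311+G(d,p)//B3LYP-D3(BJ)/def2-SVP in the gas phase.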